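`COC(=O)[C:3]1=[CH:8][CH:6]=[CH:2][CH2:1][S:9]1>>COC(=O)[C:3](/[CH:8]=[CH:6]\[CH:2]=[CH2:1])=[S:9]`

`O=C[C:3]1=[CH:8][CH:6]=[CH:2][CH2:1][S:9]1>>O=C[C:3](/[CH:8]=[CH:6]\[CH:2]=[CH2:1])=[S:9]`

The two reactions shown share their class: either one, taken from left to right as drawn, is a six-electron ring opening of a 2H-thiopyran, in which the bond from sulfur to the saturated ring carbon breaks, to an open-chain thiocarbonyl compound with a cis middle double bond.

The methoxycarbonyl member and the formyl member have the same ring on the left-hand side. It has six members: one sulfur, one methylene carbon and four carbons carrying two double bonds. In each left-hand side, S9 is bonded to the methylene carbon C1 and to C3, and the double bonds are C8-C3 and C2-C6. On each right-hand side stands an open chain, with a methylene end at C1 and a thiocarbonyl group at the other end, where S9 is double-bonded to C3. The same bonds change in both reactions. The S9-C1 bond breaks. S9-C3 rises to a double bond, as do C1-C2 and C6-C8. C2-C6 drops to a single bond, and so does C8-C3. The one change from member to member is the group on C3: a methoxycarbonyl group in the methoxycarbonyl member, a formyl group in the formyl member. On the left-hand side that group sits on a ring carbon next to sulfur; on the right-hand side it sits on the thiocarbonyl carbon. On both sides, then, it stands directly on an atom whose bonds change, and that atom is bonded to S9, one end of the bond that breaks.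

The four reaction energies are computed at B3LYP-D3(BJ)/def2-SVP for the gas phase; which member has the lower, that is the more negative, reaction energy is said only for differences above 1.0 kcal/mol; neither kind of energy has structures of its own: structures and harmonic frequencies are those of B3LYP-D3(BJ)/def2-SVP; a reaction energy is, for both members, the difference between the reactant and the product, each at its lowest located minimum, left-hand side subtracted from right-hand side; the conditions behind a free energy are an ideal gas at 1 atm for each molecule, and 298.15 K.

In electronic energy the methoxycarbonyl member shows a reaction energy of 19.2 kcal/mol, the formyl member one of 16.3 kcal/mol: a difference of 2.9 kcal/mol, and the formyl member lies lower.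

In free energy, 16.5 kcal/mol is computed as the reaction energy of the methoxycarbonyl member, 14.0 kcal/mol as that of the formyl member; the formyl member's reaction energy is the lower of the two, by 2.5 kcal/mol.

On paper, the formyl member's reaction forwards and the methoxycarbonyl member's backwards add up to an exchange, whose energy is the formyl member's reaction energy less the methoxycarbonyl member's.

The step from electronic energy to free energy changes the reaction energy of the methoxycarbonyl member by -2.7 kcal/mol and that of the formyl member by -2.3 kcal/mol; the difference between the two changes by 0.4 kcal/mol, from -2.9 kcal/mol to -2.5 kcal/mol.

The count for this class covers 222 pairs built from 205 reactions: 0.3 kcal/mol is the median size of a difference's change, 2.8 kcal/mol that of a reaction energy's shift; in eight pairs out of ten the change is 0.6 kcal/mol or less; 181 pairs can be ranked in electronic energy, and in free energy the ranking is unchanged in 171, reversed in none and lost, as too close, in 10; this pair is part of that count.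

Looking ahead to the next pair of this class, take the difference in free energy to be its value in electronic energy: within 0.6 kcal/mol of that value eight times out of ten; of the 181 ranked pairs the ranking survives in 171; for a single reaction energy the median shift is 2.8 kcal/mol, two times the difference's 0.3 kcal/mol or more; the counts compare one setting with the other and give no verdict on the harmonic treatment.

Carried over unchanged, this pair's difference would be off by 0.4 kcal/mol, within the 0.6 kcal/mol allowed; and the formyl member keeps the lower reaction energy from electronic energy to free energy.

How often such an estimate holds was counted on some computed cases of the class; for further cases it may hold less often.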